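In `C/[N+:5]([O-:7])=[CH:1]/C1CC1.C[C:6]#[C:2]C>>C[N:5]1[O:7][C:2](C)=[C:6](C)[C@H:1]1C1CC1` two bonds have to be made: C1-C6 forms between the carbon end of the first molecule and one alkyne carbon, and O7-C2 forms between its oxygen and the other alkyne carbon. Nothing comes apart in the drawing: in the same step C1-N5 drops to a single bond and C6-C2 drops to a double bond. The first molecule is a nitrone. Its N5 carries a formal positive charge and a methyl group, and O7, bonded to N5, carries a formal negative charge. C1, double-bonded to N5, bears one hydrogen and a cyclopropyl group, a ring of three carbons attached directly to the reacting carbon. The second molecule is a symmetrical alkyne of four carbons, in which the triply bonded C2 and C6 each bear one methyl group. The product holds a new ring of five atoms. N5 and O7 carry no formal charge in it, and C1 is drawn as a stereocentre with one defined configuration. This reaction's class has a card (a summary in numbers, counted over reactions of one class), which rests on 57 reactions of our own computing; each is, as drawn, a 1,3-dipolar cycloaddition of a nitrone to an alkyne; all of them pair a nitrone with a disubstituted alkyne. The level is ωB97M-V/def2-TZVP//B3LYP-D3(BJ)/def2-SVP in the gas phase, the energies are electronic, and a barrier counts from the separated molecules. The barriers on the card centre on a median of 12.0 kcal/mol and, for eight of ten, stay between 6.5 kcal/mol and 14.5 kcal/mol. The card's test on itself: each member is left out in turn and given the median of the others; the mean absolute error is 2.3 kcal/mol, and 61% of the estimates lie within two kcal/mol. This reaction's own estimate, made without it, is 11.9 kcal/mol. This reaction's own calculation finds a barrier of 16.5 kcal/mol. Against the card's middle eight tenths this barrier lies over the span's upper end. The estimate is 4.6 kcal/mol too low; this miss is larger than the card's mean error, 2.3 kcal/mol. At the saddle point, in eight of ten of the card's reactions C1-C6 measures between 2.07 Å and 2.28 Å; the card's estimate is 2.20 Å, the calculated length 2.20 Å; in eight of ten of the card's reactions O7-C2 measures between 2.02 Å and 2.32 Å; the card's estimate is 2.12 Å, the calculated length 2.13 Å.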